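Question: what does "the barrier" of the cycloaddition of `C=C[C:1](=[N+:4]=[N-:7])C(=O)OC` to `N#C[C:6]#[C:8]C#N` come to, and how does the number depend on how it is quoted?

Start with the drawn structures. C1 of the diazo compound carries a vinyl group, a methyl ester group and the diazo unit N4-N7. C6 and C8 are the two alkyne carbons, and each bears a cyano group. Two bonds form, C1-C6 and N7-C8, and they close the five-membered ring of `C=C[C@:1]1(C(=O)OC)[N:4]=[N:7][C:8](C#N)=[C:6]1C#N`, in which C1 is bonded to four carbon or nitrogen neighbours.

The forecaster reasoned that the ester and vinyl groups stabilise the diazo carbon and make it a weaker nucleophile. It thought that the two cyano groups make the alkyne a strong acceptor, so that donation from the dipole should keep the barrier low. The forecaster argued that lost conjugation at C1 and the bending of the alkyne carbons would keep the barrier from vanishing. For the reaction energy the forecaster expected a strongly negative value, since pi bonds would be traded for two sigma bonds and a conjugated ring. It judged that the loss of conjugation at C1 should take something back from this.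

A convention comes before any energy: unless something else is named, an energy here is an electronic energy at ωB97M-V/def2-TZVP on geometries from B3LYP-D3(BJ)/def2-SVP in the gas phase, and a barrier is counted from the separated molecules. For the saddle point, a ring of five reacting atoms, the calculation finds a barrier of 14.3 kcal/mol in electronic energy above the separated molecules at ωB97M-V/def2-TZVP//B3LYP-D3(BJ)/def2-SVP in the gas phase. The blind forecast of 10.0 kcal/mol for the barrier in electronic energy above the separated molecules at ωB97M-V/def2-TZVP//B3LYP-D3(BJ)/def2-SVP in the gas phase was 4.3 kcal/mol too low. On the product side, the blind forecast of -55.0 kcal/mol for the reaction energy in electronic energy between the separate, relaxed molecules of the two sides at ωB97M-V/def2-TZVP//B3LYP-D3(BJ)/def2-SVP in the gas phase was 12.1 kcal/mol too low.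

Now the kind of energy. With zero-point energy, going from electronic energy to electronic energy with zero-point energy at B3LYP-D3(BJ)/def2-SVP in the gas phase moves the barrier, counted from the separated molecules, by 0.3 kcal/mol, which counts as about the same. For the enthalpy, going from electronic energy to enthalpy at B3LYP-D3(BJ)/def2-SVP in the gas phase moves the barrier, counted from the separated molecules, by 0.0 kcal/mol, which counts as about the same. The step to free energy is another matter: going from electronic energy to free energy (harmonic, 1 atm) at B3LYP-D3(BJ)/def2-SVP in the gas phase raises the barrier, counted from the separated molecules, by 11.1 kcal/mol. With the other treatment of low modes, going from electronic energy to free energy (low modes after Grimme, 1 atm) at B3LYP-D3(BJ)/def2-SVP in the gas phase raises the barrier, counted from the separated molecules, by 12.1 kcal/mol. The standard state of a free energy for dissolved species is a fixed concentration of one mole per litre for each species, in place of a fixed gas pressure. In that state the same saddle point has a barrier of 24.5 kcal/mol in free energy (low modes after Grimme, 1 M) above the separated molecules at ωB97M-V/def2-TZVP//B3LYP-D3(BJ)/def2-SVP in the gas phase.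

Next the level of theory: on the geometries optimised at B3LYP-D3(BJ)/def2-SVP, the saddle point's and those of the minima on both sides, the barrier in electronic energy above the separated molecules in the gas phase comes to 12.1 kcal/mol at B3LYP-D3(BJ)/def2-SVP, 14.5 kcal/mol at B3LYP-D3(BJ)/def2-TZVP, 15.7 kcal/mol at ωB97X-D/6-311+G(d,p), 17.5 kcal/mol at ωB97X-D/def2-TZVP and 14.3 kcal/mol at ωB97M-V/def2-TZVP. Against the geometry's own level, in electronic energy in the gas phase, the change from B3LYP-D3(BJ)/def2-SVP to ωB97X-D/def2-TZVP//B3LYP-D3(BJ)/def2-SVP raises the barrier, counted from the separated molecules, by 5.4 kcal/mol.

The media come at the end. For toluene, going from the gas phase to the SMD (solvation model based on density) continuum model of toluene at B3LYP-D3(BJ)/def2-SVP, in electronic energy, moves the barrier, counted from the separated molecules, by 0.2 kcal/mol, which counts as about the same. For acetonitrile, going from the gas phase to the SMD (solvation model based on density) continuum model of acetonitrile at B3LYP-D3(BJ)/def2-SVP, in electronic energy, lowers the barrier, counted from the separated molecules, by 1.9 kcal/mol.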